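One bond forms and one breaks in `CC(=O)/[C:10]([CH-:8][N+:5](C)=[CH2:7])=[C:9](\C)[CH3:1]>>CC(=O)/[C:10](=[CH:8]/[N:5](C)[CH3:7])[C:9](C)=[CH2:1]`: H1-C7 forms and H1-C1 breaks. As drawn, from left to right, this step is a [1,6] shift of hydrogen from a methyl group, cis to the dipole on the far carbon of the vinyl group, to the methylene end of a vinyl azomethine ylide, giving an N-methyl-1-aminodiene. In the drawing, the hydrogen H1 starts on the methyl carbon C1, which is attached to C9, and ends on C7, the methylene carbon attached to the positively charged nitrogen N5. The rest of the chain rearranges in the same step: C1-C9 rises to a double bond, C10-C8 rises to a double bond, C9-C10 drops to a single bond and N5-C7 drops to a single bond. The formal charges on N5 and C8 are gone in the product, and the acetyl group stays on C10.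

How high does the saddle point of this transfer lie above the reactant? Does that saddle point carry one barrier or several, and what separates them? The convention comes first: unless something else is named, an energy here is an electronic energy at ωB97M-V/def2-TZVP on geometries from B3LYP-D3(BJ)/def2-SVP in the gas phase and a barrier is counted from the reactant at its lowest located minimum. On this convention the hydrogen transfer has a barrier that comes to 7.2 kcal/mol in electronic energy above the reactant at its lowest located minimum at ωB97M-V/def2-TZVP//B3LYP-D3(BJ)/def2-SVP in the gas phase. That figure counts the bare electronic energy, the starting value for each of the other kinds.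

Zero-point energy is the vibrational energy that a molecule keeps even in its vibrational ground state. With this term the step has a barrier that comes to 6.1 kcal/mol in electronic energy with zero-point energy above the reactant at its lowest located minimum at ωB97M-V/def2-TZVP//B3LYP-D3(BJ)/def2-SVP in the gas phase. At B3LYP-D3(BJ)/def2-SVP in the gas phase, electronic energy with zero-point energy in place of electronic energy lowers the barrier, counted from the reactant at its lowest located minimum, by 1.1 kcal/mol. The next kind is enthalpy, and here the step shows a barrier that comes to 5.1 kcal/mol in enthalpy above the reactant at its lowest located minimum at ωB97M-V/def2-TZVP//B3LYP-D3(BJ)/def2-SVP in the gas phase. At B3LYP-D3(BJ)/def2-SVP in the gas phase, enthalpy in place of electronic energy lowers the barrier, counted from the reactant at its lowest located minimum, by 2.1 kcal/mol. Free energy comes next, and with all modes treated harmonically the step has a barrier that comes to 7.4 kcal/mol in free energy (harmonic, 1 atm) above the reactant at its lowest located minimum at ωB97M-V/def2-TZVP//B3LYP-D3(BJ)/def2-SVP in the gas phase. At B3LYP-D3(BJ)/def2-SVP in the gas phase, free energy (harmonic, 1 atm) in place of electronic energy moves the barrier, counted from the reactant at its lowest located minimum, by 0.2 kcal/mol: the two values count as about the same. A separate treatment of the low modes gives a barrier that comes to 7.2 kcal/mol in free energy (low modes after Grimme, 1 atm) above the reactant at its lowest located minimum at ωB97M-V/def2-TZVP//B3LYP-D3(BJ)/def2-SVP in the gas phase. At B3LYP-D3(BJ)/def2-SVP in the gas phase, free energy (low modes after Grimme, 1 atm) in place of electronic energy moves the barrier, counted from the reactant at its lowest located minimum, by 0.0 kcal/mol: the two values count as about the same. The standard state is the remaining choice, and the harmonic treatment then gives a barrier that comes to 7.4 kcal/mol in free energy (harmonic, 1 M) above the reactant at its lowest located minimum at ωB97M-V/def2-TZVP//B3LYP-D3(BJ)/def2-SVP in the gas phase. With the separate treatment of the low modes, the same standard state gives a barrier that comes to 7.2 kcal/mol in free energy (low modes after Grimme, 1 M) above the reactant at its lowest located minimum at ωB97M-V/def2-TZVP//B3LYP-D3(BJ)/def2-SVP in the gas phase.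

Where does the step lead once the hydrogen has arrived on C7? The transfer shows a -31.2 kcal/mol reaction energy in electronic energy between the minima at the two ends of the path at ωB97M-V/def2-TZVP//B3LYP-D3(BJ)/def2-SVP in the gas phase. The same path shows a -27.4 kcal/mol reaction energy in electronic energy between the minima at the two ends of the path at B3LYP-D3(BJ)/def2-SVP in the gas phase.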